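`N#C/[CH:6]=[CH:2]/[CH:4]=[CH2:7].c1csc([CH:5]=[O:9])c1`

The ring in which the bonds change holds six atoms, C6, C2, C4, C7, C5 and O9, and the reaction as drawn lays them out: `N#C/[CH:6]=[CH:2]/[CH:4]=[CH2:7].c1csc([CH:5]=[O:9])c1>>N#C[C@H:6]1[CH:2]=[CH:4][CH2:7][C@H:5](c2cccs2)[O:9]1`. The step drawn here, read from left to right, is a hetero-Diels-Alder reaction of a diene with a heterodienophile. On the left stand two molecules. One is an open chain of four carbons, C6, C2, C4 and C7, with a double bond at each end, a cyano group on C6 and a methylene end at C7. The other is thiophene with an aldehyde group on the carbon next to sulfur; C5 is the aldehyde carbon, bearing the thiophene ring, and O9 is its oxygen. On the right stands one molecule, a six-membered ring of five carbons and one oxygen. Two bonds are new there: C7-C5 forms, joining the methylene end to the aldehyde carbon, and C6-O9 forms, joining the cyano-bearing end of the chain to the aldehyde oxygen. C5-O9 drops to a single bond. C2-C6 and C7-C4 each drop to a single bond, while C4-C2 rises to a double bond, the one carbon-carbon double bond of the new ring. C6 and C5 are both stereocentres in the product, each drawn with one defined configuration. In this class two molecules become one; the level is B3LYP-D3(BJ)/def2-SVP in the gas phase, for geometries and harmonic frequencies too; each reaction energy is the difference between the separate, relaxed molecules of the two sides: what the product side has, less what the reactant side has. In electronic energy the reaction energy is -14.4 kcal/mol, with zero-point energy -9.9 kcal/mol: this step's correction comes to +4.5 kcal/mol. Zero-point energy is what vibrations hold even at absolute zero; one molecule made from two has more vibrations than the two had together. Leaving the class aside and counting all 22,029 computed steps in which two molecules become one, none larger than 28 non-hydrogen atoms, +4.5 kcal/mol is the median correction, and from +3.4 kcal/mol to +5.6 kcal/mol lie four in five; so a step of no known class is estimated by its electronic reaction energy plus 4.5 kcal/mol, with 1.1 kcal/mol as the margin. That margin comes from the classes counted, most of them cycloadditions, and holds less often outside them. For the 648 steps counted in this class alone the correction has a median of +5.0 kcal/mol and spans +3.4 kcal/mol to +5.7 kcal/mol in four cases of five; this step lies inside that range. On a further step of the class the estimate of the reaction energy with zero-point energy is its electronic reaction energy plus 5.0 kcal/mol, give or take 1.6 kcal/mol (how far that range reaches from its median); the two margins come from how far the corrections scatter; the error of the level itself is in neither. On this step the rule by the count of molecules gives -9.9 kcal/mol, which is the computed value to the tenth. The class's rule, worked likewise: -14.4 kcal/mol plus 5.0 kcal/mol gives -9.4 kcal/mol, 0.5 kcal/mol from the computed -9.9 kcal/mol, inside the class's margin of 1.6 kcal/mol; of the two the rule by the count of molecules lands nearer.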